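In `C[Si](C)(C)Oc1cc[c:9]([N+:2]#[C-:5])cc1>>C[Si](C)(C)Oc1cc[c:9]([C:5]#[N:2])cc1` there are two bonds to account for: C9-C5 forms and C9-N2 breaks. The step drawn here, read from left to right, is a rearrangement of an isocyanide to a nitrile.

Notes to self, starting with the reactant. It is a benzene ring with two substituents, para to each other. C9 is the ring carbon that carries the isocyano group, and the attachment runs through N2. N2 bears the formal plus charge. C5 is the terminal atom of the group and bears the formal minus charge. A triple bond joins N2 and C5, and neither atom has any other partner beyond what I have just named: N2 has C9 and C5, and C5 has N2 alone. C9 has its two ring neighbours as well, and each of those ring carbons bears one hydrogen.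

Across the ring, the carbon para to C9 bears an oxygen, and that oxygen is bonded to a silicon with three methyl groups, so this end of the molecule is a trimethylsilyl ether. The two remaining ring carbons bear one hydrogen each. The oxygen, the silicon and the methyl groups appear nowhere in the list of bonds that change.

The two-atom unit stays intact: N2 and C5 are triple-bonded on both sides of the arrow. What changes is which end of that unit stands on C9. Nothing is added and nothing leaves, so reactant and product are isomers, each with ten carbons, one nitrogen, one oxygen, one silicon and thirteen hydrogens.

New in the product is the C9-C5 bond: C9 now bears C5, N2 is the terminal atom, and the formal charges are gone, which leaves a cyano group para to the silyl ether.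

Counted from the reactant at its lowest located minimum; in this class one molecule passes through the saddle point; all at B3LYP-D3(BJ)/def2-SVP, geometries and harmonic frequencies too, as an ideal gas at 298.15 K and 1 atm. From electronic to Gibbs free energy a barrier adds three changes: zero-point energy, thermal enthalpy, and entropy times minus the temperature. The barrier goes from 41.5 kcal/mol in electronic energy to 40.2 kcal/mol in free energy: by -1.3 kcal/mol. In the 192 reactions counted for this class the median correction is -1.5 kcal/mol, four in five from -1.9 kcal/mol to -1.3 kcal/mol; here it lies at the upper end of that range. A margin of 0.4 kcal/mol around the electronic barrier less 1.5 kcal/mol took in at least four in five of these reactions: keep it for a further reaction. For this reaction the median correction gives 40.0 kcal/mol, the computed barrier 40.2 kcal/mol: a gap of 0.2 kcal/mol, inside the margin.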